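The ring in which the bonds change has five atoms, three from one molecule and two from the other, and the reaction as drawn is `CC(=O)/[CH:8]=[N+:5](/C)[O-:1].C[C:9]#[CH:6]>>CC(=O)[C@@H:8]1[N:5](C)[O:1][CH:6]=[C:9]1C`. The three-atom part is a nitrone: C8 carries one hydrogen and an acetyl group and is double-bonded to N5, N5 carries a methyl group and a formal positive charge, and O1 on N5 carries a formal negative charge. The two-atom part is the triple bond of propyne, a terminal alkyne: C6 is the end carbon with its hydrogen, and C9 is the inner carbon with a methyl group. Two bonds form between the molecules: C8-C9 joins the acetyl-bearing carbon to the methyl-bearing alkyne carbon, and O1-C6 joins the oxygen to the end of the alkyne. C8-N5 drops to a single bond, and C9-C6 drops to a double bond. What is new in the product is an uncharged ring of five atoms, in which C8 now bears four different groups.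

Of this reaction's class 43 reactions are computed by us and summarised on a card (the numbers of one class's reactions, counted together); each is, as drawn, a 1,3-dipolar cycloaddition of a nitrone to an alkyne; these reactions all pair a nitrone with a terminal alkyne; where a reaction has more than one path, the card counts the one that bonds the substituted carbon of the alkyne to the carbon end of the dipole. What changes across the card's reactions: the group on the nitrone's carbon and the group on the triple bond; apart from that they are drawn alike. All energies here are electronic, at ωB97M-V/def2-TZVP//B3LYP-D3(BJ)/def2-SVP in the gas phase, and a barrier is measured from the separated molecules. Half of the card's barriers lie under 9.8 kcal/mol, half over it; the middle eight tenths reach from 7.8 kcal/mol to 16.5 kcal/mol. The card checks itself: one member is left out and estimated by the median of the rest, and so each in turn; the mean miss is 2.6 kcal/mol, and for 53% of the members the estimate comes within two kcal/mol. For this reaction the estimate, the median of the other members, is 9.6 kcal/mol. The barrier that the calculation finds for this reaction is 13.6 kcal/mol. That lies inside the span of the card's middle eight tenths. The estimate missed by 4.0 kcal/mol, too low; that is larger than the card's mean error of 2.6 kcal/mol. At the saddle point, C8-C9 spans 2.22 Å to 2.32 Å over the card's middle eight tenths, is estimated at 2.25 Å and calculated at 2.24 Å; O1-C6 spans 1.95 Å to 2.09 Å over the card's middle eight tenths, is estimated at 2.02 Å and calculated at 2.02 Å.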